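Let me take the step as drawn: `C[C:2](=[C:3]=O)/[CH:5]=[N:7]\[CH2:6]C>>C[C:2]1=[CH:5][NH:7][CH:6](C)[C:3]1=O`.

The forecaster thought at once of a single concerted ring closure. The forecaster pictured C6 attacking the ketene carbon C3 as H6 passed over to the neighbouring N7.

I read the drawing myself before going on. C6 carries a methyl group and H6, and it is bonded to N7. N7 is double-bonded to C5. C5 sits on C2, and C2 is double-bonded to C3, which carries the oxygen. In the product, C2, C3, C6, N7 and C5 make a ring of five atoms. So C6-C3 forms, C6-H6 breaks and N7-H6 forms. As drawn, C5-N7 drops to a single bond, C2-C5 rises to a double bond and C2-C3 drops to a single bond. That is my bookkeeping, and I commit to it.

Now the forecaster's case for the height. The forecaster reasoned that a strongly electrophilic ketene carbon and a five-membered ring would favour the closure. The forecaster argued that a hydrogen moving between adjacent atoms would need a tight arrangement that could not be linear. Breaking C6-H6 should also be costly since C6 would be only weakly activated. The forecaster judged these points against each other and guessed a barrier.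

Next came the geometry. The forecaster expected C6-C3 to stay long at the saddle point because it assumed that this bond would lag. The forecaster expected C6-H6 to be appreciably stretched, with H6 roughly midway to N7. The forecaster concluded that the saddle point would be central, given a strongly exothermic reaction and a tight hydrogen transfer.

Now I turn to the calculation. What follows is electronic energy at ωB97M-V/def2-TZVP on geometries from B3LYP-D3(BJ)/def2-SVP in the gas phase wherever nothing else is named, with each barrier counted from the minimum at the reactant end of the path. My next question is the height of the climb. The barrier in electronic energy above the minimum at the reactant end of the path in the gas phase, always with the saddle point and the minima on both sides as optimised at B3LYP-D3(BJ)/def2-SVP, comes to 64.6 kcal/mol at B3LYP-D3(BJ)/def2-SVP, 67.6 kcal/mol at M06-2X/def2-TZVP and 66.0 kcal/mol at ωB97M-V/def2-TZVP. The blind forecast of 32.0 kcal/mol for the barrier in electronic energy above the minimum at the reactant end of the path at ωB97M-V/def2-TZVP//B3LYP-D3(BJ)/def2-SVP in the gas phase lies 34.0 kcal/mol under the calculated value. Between the two ends of the path, the step has a reaction energy of -30.4 kcal/mol in electronic energy between the minima at the two ends of the path at ωB97M-V/def2-TZVP//B3LYP-D3(BJ)/def2-SVP in the gas phase. I also want the shape of the path. The path runs in one stage.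

I go to the new ring bond. The finished product has C6-C3 at 1.55 Å at the product end of the path. The optimised saddle point has C6-C3 at 1.82 Å at the transition state. The forecast of 2.15 Å for C6-C3 is 0.33 Å longer than the calculated value.

Then the bond that is given up. The starting structure has C6-H6 at 1.10 Å at the reactant end of the path. The saddle point has C6-H6 at 1.20 Å at the transition state. The forecast of 1.35 Å for C6-H6 is 0.15 Å longer than the calculated value.

The hydrogen's new partner comes next, with N7-H6 at 1.47 Å. The product end shows N7-H6 at 1.01 Å at the product end of the path.

Lengths alone leave me short, so I switch to bonding. By bond order is meant the Wiberg bond order in the IAO basis, by charge the IAO charge, at B3LYP-D3(BJ)/def2-SVP. At the saddle point, the bond order of C6-C3 at the transition state, 0.54, is larger than that of N7-H6, 0.21. The bond that is breaking has a bond order of 0.54 for C6-H6 at the transition state. The three bonds of the drawn framework show a bond order of 1.51 for C5-N7, a bond order of 1.34 for C2-C5 and a bond order of 1.29 for C2-C3.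

I check the charges on the atoms handling the hydrogen. The hydrogen itself goes from 0.14 e on H6 at the reactant end of the path to 0.31 e on H6 at the transition state. Its new partner goes from -0.28 e on N7 at the reactant end of the path to -0.38 e on N7 at the transition state.

How far has each bond come? For the new ring bond, C6-C3 stands at 58% of its change in bond order. For the bond being given up, C6-H6 stands at 42% of its change in bond order. On the nitrogen side, N7-H6 stands at 23% of its change in bond order. C6-C3 is further along than N7-H6 at the transition state. The forecaster's guess that C6-C3 would lag does not hold. Over the whole set, the three forming and breaking bonds have made 41% of their change in bond order on average at the transition state. The step has a synchronicity of 0.78 at the transition state.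

That leaves the position of the saddle point along the path. The blind forecast that the transition state would be central holds: the saddle point is central.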